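Begin with the groups on the drawing: `N#C[C:7](=[CH2:3])[CH-:8][N+:1]#[C:9]c1ccc(Cl)cc1>>N#C[C:7]1=[CH:8][N:1]=[C:9](c2ccc(Cl)cc2)[CH2:3]1`. As drawn, from left to right, this step is a 1,5-electrocyclisation of a C-vinyl nitrile ylide. C9 carries a para-chlorophenyl ring and is triply bonded to N1, which has the formal positive charge. N1 is singly bonded to C8, a carbon with one hydrogen and the formal negative charge. C8 is joined to C7, and C7 carries the cyano group and a double bond to C3, a methylene end. These atoms make an open chain of five, with C9 and C3 at its two ends. One bond forms, C9-C3, and it joins those ends. C7-C3 drops to a single bond and C8-C7 rises to a double bond, while C9-N1, triple in the reactant, is drawn double in the product. What is new in `N#C[C:7]1=[CH:8][N:1]=[C:9](c2ccc(Cl)cc2)[CH2:3]1` is a neutral five-membered ring holding one nitrogen, with C3 as its methylene, set between C7 and C9. Gas phase, electronic energies, barriers from the reactant at its lowest located minimum; the geometries come from B3LYP-D3(BJ)/def2-SVP. -2.9 kcal/mol: by so much this step's barrier moves from B3LYP-D3(BJ)/def2-SVP, 11.2 kcal/mol, to ωB97M-V/def2-TZVP, 8.3 kcal/mol. Over 145 steps of the class, computed alike, that change has a median of -2.7 kcal/mol; its middle eight tenths run from -3.6 kcal/mol to -2.0 kcal/mol: this step lies inside that span. The class's median added to the barrier at B3LYP-D3(BJ)/def2-SVP estimates the barrier at ωB97M-V/def2-TZVP for a next step computed alike, 0.9 kcal/mol being the allowance: eight of ten or more of the counted steps lay inside. If nothing is added, this step's barrier at B3LYP-D3(BJ)/def2-SVP is 2.9 kcal/mol off the one at ωB97M-V/def2-TZVP; after the median is added the sum, 8.5 kcal/mol, stands 0.2 kcal/mol away, within the allowance. The 145 steps counted include this step.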